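The reaction as drawn is `COc1cccc([S@@:5](=[O:3])[S:6][CH3:2])c1>>COc1cccc([S:5][OH:3])c1.[S:6]=[CH2:2]`, and it shows what surrounds the reacting atoms: S5, a stereocentre in the reactant, carries the oxygen O3, the sulfur S6 and an aryl ring with a methoxy group meta to S5, while S6 carries the methyl carbon C2, and H2 is one of the three hydrogens on C2. As drawn, from left to right, this step is a syn elimination of a thiosulfinate over five centres, giving a thiocarbonyl compound and a sulfenic acid. The five centres are H2, C2, S6, S5 and O3. The H2-C2 bond breaks and the H2-O3 bond forms, which moves the hydrogen from the methyl carbon to the oxygen on S5. In the same step the S6-S5 bond breaks, S5-O3 drops to a single bond, and C2-S6 rises to a double bond. What is new in the sulfenic acid `COc1cccc([S:5][OH:3])c1` is the hydroxyl group on S5, which keeps the aryl ring. What is new in the thiocarbonyl compound `[CH2:2]=[S:6]` is the double bond between S6 and C2, which now bears two hydrogens. Both barriers are electronic energies in the gas phase, counted from the reactant at its lowest located minimum, on geometries from B3LYP-D3(BJ)/def2-SVP. At B3LYP/def2-SVP this step's barrier is 17.4 kcal/mol, at B3LYP-D3(BJ)/def2-SVP 18.3 kcal/mol: a move by +0.9 kcal/mol. Of its class 96 steps are computed alike: for them that move has a median of +0.7 kcal/mol, and eight of ten lie between +0.1 kcal/mol and +1.9 kcal/mol: this step lies inside that span. Here the allowance outweighs the class's median move, +0.7 kcal/mol; the class's median added to the barrier at B3LYP/def2-SVP estimates the barrier at B3LYP-D3(BJ)/def2-SVP for a next step computed alike, 1.2 kcal/mol being the allowance: eight of ten or more of the counted steps lay inside. If nothing is added, this step's barrier at B3LYP/def2-SVP is 0.9 kcal/mol off the one at B3LYP-D3(BJ)/def2-SVP; the median puts the sum at 18.1 kcal/mol, a distance of 0.2 kcal/mol: within the allowance. The 96 steps counted include this step. Oxidised sulfur needs a larger basis than def2-SVP. With the geometries unchanged, a better level, ωB97M-V/def2-TZVP, gives this step a barrier of 29.9 kcal/mol.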